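The forecaster could see the two molecules, the bonds that change, the level and the medium; it could see no number of the calculation. Partner A is `[H]/[N:1]=[CH:2]\C`, which bears N1, C2 and H2, and partner B is `N[N:8]([NH2:6])[NH2:4]`, which bears N4, H6, N6 and N8. The drawn products are `C[C-:2]=[NH2+:1]`, `[NH3:4]` and `[H]/[N:6]=[N:8]\N`. Reading the drawing, H2 moves from C2 to N4 and H6 moves from N6 to N1. H2-N4 and N1-H6 form, while C2-H2, N8-N4 and N6-H6 break. N8-N6 rises to a double bond.

How hard should this step be? The forecaster reasoned that H2 on C2 was not acidic. It reasoned that N4 was a poor base to receive it. The forecaster expected help from two sides: the protonation of N1 should make H2 more acidic, and the cleavage of the weak N8-N4 bond should let N4 depart. The forecaster thought that separating charges would be costly and that lining up all these bond changes in one transition state would demand distortion. The forecaster guessed a figure for the barrier above the complex from these costs.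

Where on the path should the transition state lie? The forecaster reasoned that the products would lie above the reactants and that H2 would have to travel far from a nonpolar carbon-hydrogen bond. It expected a late transition state with C2-H2 well stretched and H2-N4 already fairly short.

How high does the path climb? Here the convention needs stating: unless something else is named, an energy here is an electronic energy at B3LYP-D3(BJ)/def2-SVP in the gas phase, and a barrier is counted from the complex of the two partners. The calculation gives a 38.5 kcal/mol barrier in electronic energy above the complex of the two partners at B3LYP-D3(BJ)/def2-SVP in the gas phase. The blind forecast of 45.0 kcal/mol for the barrier in electronic energy above the complex of the two partners at B3LYP-D3(BJ)/def2-SVP in the gas phase lies 6.5 kcal/mol over the calculated value.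

Which pair of frontier orbitals lies closer? The separate partners have the HOMO of partner B at -6.2 eV and the LUMO of partner A at 0.0 eV. The gap from the HOMO of partner B to the LUMO of partner A, 6.2 eV, is smaller than the gap from the HOMO of partner A to the LUMO of partner B, 7.9 eV.

Where does H2 stand at the saddle point? The path opens with C2-H2 at 1.11 Å at the reactant end of the path and passes through C2-H2 at 1.20 Å at the transition state. The forecast of 1.38 Å for C2-H2 is 0.18 Å longer than the calculated value. The new bond on the other side of H2 comes next, and the optimised structure has H2-N4 at 1.60 Å, with the path closing on H2-N4 at 1.05 Å at the product end of the path. The blind forecast of 1.30 Å for H2-N4 at the transition state is 0.30 Å shorter than the calculated value.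

What of H6, and of the bond that holds N4? The path opens with N6-H6 at 1.03 Å at the reactant end of the path. The saddle point has N6-H6 at 1.40 Å at the transition state, next to N1-H6 at 1.19 Å. For the bond to N4, the computed path has N8-N4 at 1.43 Å at the reactant end of the path, and then N8-N4 at 2.29 Å at the transition state.

What happens to the charges on the two nitrogens that end up with a new hydrogen? From here on, by bond order is meant the Wiberg bond order in the IAO basis, by charge the IAO charge. The nitrogen that leaves partner B begins as N4 with a charge of -0.47 e at the reactant end of the path, and the saddle point has N4 with a charge of -0.82 e at the transition state. The nitrogen that receives H6 begins as N1 with a charge of -0.41 e at the reactant end of the path, and then comes N1 with a charge of -0.32 e at the transition state.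

How far has each bond come at the saddle point? For the two bonds to H2, C2-H2 stands at 28% of its change in bond order, and H2-N4 stands at 29% of its change in bond order. Along the path H2-N4 and C2-H2 change together. For the two bonds to H6, N1-H6 stands at 65% of its change in bond order at the transition state, and N6-H6 stands at 58% of its change in bond order. Along the path N1-H6 and N6-H6 change together. On the bond to N4, N8-N4 stands at 70% of its change in bond order at the transition state. The remaining bond change concerns N6 and N8, and the saddle point shows N8-N6 with a bond order of 1.56. Across the step, on average the several forming and breaking bonds stand at 50% of their change in bond order. The calculation adds a synchronicity of 0.79 at the transition state. Along the path the bonds change in one stage. The blind forecast that the transition state would be late does not hold: this is a central transition state. B3LYP-D3(BJ)/def2-SVP puts this step's barrier too low: on the same geometries ωB97M-V/def2-TZVP gives 47.3 kcal/mol.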